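What happens to the bonds when these two molecules react, `COC[C:1]#[N+:5][S-:4].C/[N:7]=[CH:9]/CC(F)(F)F>>COC[C:1]1=[N:5][S:4][C@H:9](CC(F)(F)F)[N:7]1C`?

Good question, and we can take it slowly, beginning with the drawing alone. Partner A is `COC[C:1]#[N+:5][S-:4]`, which bears C1, S4 and N5, and partner B is `C/[N:7]=[CH:9]/CC(F)(F)F`, which bears N7 and C9. C1 carries a methoxymethyl group. S4 carries the formal negative charge and N5 the formal positive one, and these two atoms bear no other group. On the other molecule, N7 carries a methyl group, while C9 carries one hydrogen and a trifluoroethyl group. The step drawn here, read from left to right, is a 1,3-dipolar cycloaddition of a nitrile sulfide to an imine.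

Now list what has to change. Two bonds have to form, C1-N7 and S4-C9. N7-C9 drops to a single bond. C1-N5 is drawn triple on the left and double on the right. The product, as drawn, holds a five-membered ring.

That leaves several open questions for us. How long are the new bonds at the transition state? Where does that point lie between the two ends of the path? Which partner gives electrons? How high is the climb, and where does the step end?

Take the geometry to begin with. The saddle point, with a single imaginary frequency of 271i cm-1, shows lengths of 2.05 Å for C1-N7 and 2.90 Å for S4-C9 at the transition state. What motion carries the system across it? Of the stretching of the two forming bonds in the imaginary mode, C1-N7 makes up 88%.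

Next, we can put the bonds into numbers. By bond order is meant the Wiberg bond order in the IAO basis, by charge the IAO charge, at B3LYP-D3(BJ)/def2-SVP. How far has each new bond come? The bond order of C1-N7 at the transition state, 0.30, is larger than that of S4-C9, 0.18. In terms of progress, C1-N7 has made 27% of its change in bond order at the transition state, and S4-C9 has made 19% of its change in bond order. Among the bonds already present, the calculation shows a C1-N5 bond order of 2.21 and an N7-C9 bond order of 1.73. Where, then, does this point lie? On average the two forming bonds stand at 23% of their change in bond order, and the transition state is early.

Now for the electrons. At this point, partner B has given up 0.06 e of charge at the transition state, and partner A has taken up 0.06 e of charge at the transition state. Among the frontier orbitals, the gap from the HOMO of partner B to the LUMO of partner A at B3LYP-D3(BJ)/def2-SVP, 6.4 eV, is larger than the gap from the HOMO of partner A to the LUMO of partner B at B3LYP-D3(BJ)/def2-SVP, 5.4 eV.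

Only now do we come to energies. Unless something else is named, barriers are counted from the separated molecules and given in electronic energy, in the gas phase, at PBE0-D3(BJ)/def2-TZVP//B3LYP-D3(BJ)/def2-SVP. For the climb, the calculation gives a 1.1 kcal/mol barrier above the separated molecules, in electronic energy at PBE0-D3(BJ)/def2-TZVP//B3LYP-D3(BJ)/def2-SVP in the gas phase. The same saddle point also carries a 7.7 kcal/mol barrier above the complex of the two partners, in electronic energy at PBE0-D3(BJ)/def2-TZVP//B3LYP-D3(BJ)/def2-SVP in the gas phase. And where does the step end? It ends with a -48.0 kcal/mol reaction energy between the separate, relaxed molecules of the two sides, in electronic energy at PBE0-D3(BJ)/def2-TZVP//B3LYP-D3(BJ)/def2-SVP in the gas phase.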